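`C/[N:1]=[N+:6](\C)[N-:4]C(=O)C(F)(F)F.c1coc([C:5]#[CH:7])c1`

Let us begin with what sits on the reacting atoms. On the dipole, N1 carries a methyl group and N6 carries a methyl group and the positive charge, while N4 carries the negative charge and the trifluoroacetyl group. On the alkyne, C5 bears the furan ring and C7 is the terminal carbon with its hydrogen. We write the whole step on the board: `C/[N:1]=[N+:6](\C)[N-:4]C(=O)C(F)(F)F.c1coc([C:5]#[CH:7])c1>>C[N:1]1[N:6](C)[N:4](C(=O)C(F)(F)F)[CH:7]=[C:5]1c1ccco1`. The step drawn here, read from left to right, is a 1,3-dipolar cycloaddition of an azimine to an alkyne. The new bonds are N1-C5 and N4-C7, and the product ring holds N1, N6, N4, C7 and C5. In that ring N1-N6 drops to a single bond, and C5-C7 is drawn as a double bond.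

How high should this climb be? The forecaster reasoned that an azimine would be a high-energy dipole with a weak nitrogen-nitrogen framework, and it expected that weakness to ease the climb. For the overall energy, the forecaster reasoned that two strong carbon-nitrogen bonds would replace one alkyne pi bond and the delocalized pi system of the dipole. It thought the two nitrogen-nitrogen single bonds of the product would cut into the energy released. It still expected the loss of charge separation and the gain of two new bonds to leave the step downhill.

Now we need a convention for the board: energies are given in electronic energy at ωB97M-V/def2-TZVP//B3LYP-D3(BJ)/def2-SVP in the gas phase, unless something else is named, and a barrier is counted from the separated molecules. The calculation places the saddle point at a barrier in electronic energy above the separated molecules at ωB97M-V/def2-TZVP//B3LYP-D3(BJ)/def2-SVP in the gas phase that comes to 11.5 kcal/mol. The blind forecast of 16.0 kcal/mol for the barrier in electronic energy above the separated molecules at ωB97M-V/def2-TZVP//B3LYP-D3(BJ)/def2-SVP in the gas phase lies 4.5 kcal/mol over the calculated value.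

We now walk from the bare electronic energy through the other kinds of energy. The next entry on the board is a barrier in electronic energy with zero-point energy above the separated molecules at ωB97M-V/def2-TZVP//B3LYP-D3(BJ)/def2-SVP in the gas phase that comes to 12.2 kcal/mol. The enthalpy of activation is the heat taken up in carrying the starting molecules to the saddle point at constant pressure, with vibrational and thermal motion included. For that quantity we write a barrier in enthalpy above the separated molecules at ωB97M-V/def2-TZVP//B3LYP-D3(BJ)/def2-SVP in the gas phase that comes to 11.9 kcal/mol. Moving on, we reach a barrier in free energy (harmonic, 1 atm) above the separated molecules at ωB97M-V/def2-TZVP//B3LYP-D3(BJ)/def2-SVP in the gas phase that comes to 25.2 kcal/mol. A different treatment of the low modes gives a barrier in free energy (low modes after Grimme, 1 atm) above the separated molecules at ωB97M-V/def2-TZVP//B3LYP-D3(BJ)/def2-SVP in the gas phase that comes to 26.3 kcal/mol. A change of standard state brings a barrier in free energy (harmonic, 1 M) above the separated molecules at ωB97M-V/def2-TZVP//B3LYP-D3(BJ)/def2-SVP in the gas phase that comes to 23.3 kcal/mol. With both changes we write a barrier in free energy (low modes after Grimme, 1 M) above the separated molecules at ωB97M-V/def2-TZVP//B3LYP-D3(BJ)/def2-SVP in the gas phase that comes to 24.4 kcal/mol.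

Up to here the zero has been the separated molecules. Redrawing from a new zero, we read a barrier in electronic energy above the complex of the two partners at ωB97M-V/def2-TZVP//B3LYP-D3(BJ)/def2-SVP in the gas phase that comes to 18.6 kcal/mol. The same zero in free energy gives a barrier in free energy (harmonic, 1 atm) above the complex of the two partners at ωB97M-V/def2-TZVP//B3LYP-D3(BJ)/def2-SVP in the gas phase that comes to 19.9 kcal/mol.

Where does the step lead? The step has a -63.3 kcal/mol reaction energy in electronic energy between the separate, relaxed molecules of the two sides at ωB97M-V/def2-TZVP//B3LYP-D3(BJ)/def2-SVP in the gas phase. The blind forecast of -40.0 kcal/mol for the reaction energy in electronic energy between the separate, relaxed molecules of the two sides at ωB97M-V/def2-TZVP//B3LYP-D3(BJ)/def2-SVP in the gas phase lies 23.3 kcal/mol over the calculated value. The path has a -56.2 kcal/mol reaction energy in electronic energy between the minima at the two ends of the path at ωB97M-V/def2-TZVP//B3LYP-D3(BJ)/def2-SVP in the gas phase. The path also shows a -55.6 kcal/mol reaction energy in electronic energy between the minima at the two ends of the path at B3LYP-D3(BJ)/def2-SVP in the gas phase.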